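How high is the barrier when an amide turns about its carbon-nitrogen bond while an aromatic ring sits on the nitrogen? Two drawings frame the case: `c1(C(=O)N([C@@H:5]([C:4]([NH:3][c:1]2[c:7](C)cccc2C)=[O:8])[c:6]2ccccc2)C)c(O)cccc1`, compound P, and `c1c[c:14]([C:9]([NH:13][c:10]2cccc3c2N(S(c2ccc(OC)cc2)(=O)=O)CC3)=[O:11])sc1`, compound Q. Each shows a rotation around the bond from carbon to nitrogen of an N-aryl amide. In both, the moving bond joins a carbonyl carbon to a nitrogen that holds one hydrogen and one carbon of a benzene ring. Energies and structures stem from OrbMol v2, a neural network potential. The surroundings of that bond differ. In compound P, the ring on N3 carries a methyl group on each side of C1, and C4 is bonded to C5, a carbon bearing a phenyl ring and an amide nitrogen; that nitrogen holds a methyl group and a benzoyl group with a hydroxyl group on its ring. In compound Q, the benzene ring on N13 is fused to a five-membered ring whose nitrogen carries a methoxyphenyl sulfonyl group, and C9 is bonded to C14 of a thiophene ring.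

In the first drawing, the atoms to follow are O8 on C4, with H3 and C1 on N3. The side of O8 of compound P is held by C1 in the form it leaves and by H3 in the form it reaches. The torsion O8-C4-N3-H3 of compound P goes from about -175° in the form it leaves to 72° at the saddle and to about -5° in the form it reaches. In the form it leaves the dihedral angle O8-C4-N3-C1 of compound P is about -10°, at the transition state -53°, in the form it reaches about -160°. At the saddle point both groups on N3 of compound P lean toward O8, one on each face of the carbonyl plane. In the form it leaves C4-N3 of compound P is 1.36 Å, at the saddle point 1.44 Å, in the form it reaches 1.37 Å. The angle sum at N3 of compound P is 359° in the form it leaves, about 335° at the saddle point and 355° in the form it reaches. At the saddle point C4-C5 of compound P comes to 1.52 Å; it is 1.54 Å in the form it leaves and 1.53 Å in the form it reaches. The twist about C1-N3 (zero when flat) of compound P reads about 85° in the transition structure, against about 70° in the form it leaves and about 85° in the form it reaches. The torsion angle N3-C4-C5-C6 of compound P is about 55° in the form it leaves, 55° at the saddle point and about 95° in the form it reaches. The group joined through C4-C5 of compound P turns as well.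

In the second drawing, the atoms to follow are O11 on C9, with H13 and C10 on N13. C10 and H13 of compound Q trade places: C10 is on the side of O11 in the form it leaves, H13 in the form it reaches. C9-N13 of compound Q goes from 1.38 Å in the form it leaves to 1.44 Å at the transition state and to 1.37 Å in the form it reaches. The group joined through C10-N13 of compound Q turns as well. The group joined through C9-C14 of compound Q turns as well. A single saddle point was computed in each molecule, and others may exist. The energies belong to these same three points along each path. Gas-phase electronic energy is meant, counted from the starting form. The computation shows a climb of 16.3 kcal/mol to the saddle point for compound P and a saddle point 10.9 kcal/mol above the start for compound Q. A single starting conformer stands behind each barrier. The step of compound P ends 1.7 kcal/mol above its start, which leaves 14.6 kcal/mol for the reverse step of compound P. The potential imitates ωB97M-V with def2-TZVPD. The second minimum of compound Q sits 3.2 kcal/mol above the first. Compound Q passes over a barrier 5.4 kcal/mol lower than that of compound P. The two axes sit among different neighbours: a ring with methyl groups on both sides of C1 and the carbon C5 in one drawing, a fused ring system and a thiophene ring in the other. These are different molecules, so a gap in barrier need not come from the axis alone.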